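`CC(=O)[N-:1][N+:8](C)=[CH2:6].C1CC1[CH:4]=[CH2:3]`

An acetyl group sits on N1 and a methyl group on N8 in the reaction `CC(=O)[N-:1][N+:8](C)=[CH2:6].C1CC1[CH:4]=[CH2:3]>>CC(=O)[N:1]1[N:8](C)[CH2:6][C@@H:4](C2CC2)[CH2:3]1`. As drawn, from left to right, this step is a 1,3-dipolar cycloaddition of an azomethine imine to an alkene. In the azomethine imine `[CH2:6]=[N+:8](C)[N-:1]C(C)=O`, the reacting chain runs through N1, N8 and C6. N1 carries the formal negative charge and is joined by a single bond to N8, which carries the formal positive charge. The carbonyl carbon of the acetyl group is bonded directly to N1. N8 is joined by a double bond to C6, a methylene end with two hydrogens and no other substituent, and its remaining substituent is the methyl group. The alkene `[CH2:3]=[CH:4]C1CC1` has two unlike ends. C3 is a methylene end with two hydrogens, whereas C4 bears one hydrogen and a cyclopropyl group, attached through one carbon of its three-membered ring. Two bonds form between the molecules. The new bond C6-C4 joins the methylene end of the azomethine imine to the substituted carbon of the alkene, and the new bond N1-C3 joins the acylated nitrogen to the methylene end of the alkene. C6-N8 drops to a single bond, and C4-C3 drops to a single bond. The product `CC(=O)[N:1]1[CH2:3][C@H:4](C2CC2)[CH2:6][N:8]1C` contains a new five-membered ring made of N1, N8, C6, C4 and C3, and both nitrogens are neutral as drawn. In this ring, N1 bears the acetyl group, N8 bears the methyl group, and C4 is a stereocentre bearing the cyclopropyl group and one hydrogen. Barriers from the separated molecules, in electronic energy, in the gas phase, on geometries optimised at B3LYP-D3(BJ)/def2-SVP. Between M06-2X/def2-TZVP and ωB97M-V/def2-TZVP this step's barrier moves by -0.8 kcal/mol: from 11.9 kcal/mol to 11.1 kcal/mol. Eight of ten of the 95 steps of its class computed alike show a move between -0.7 kcal/mol and +0.1 kcal/mol, with a median of -0.2 kcal/mol: this step lies under the lower end of that span. The class's median move, -0.2 kcal/mol, is small: what counts on a next step of this class computed alike is the allowance: the barrier at M06-2X/def2-TZVP with the median added came within 0.5 kcal/mol of the barrier at ωB97M-V/def2-TZVP in eight of ten or more of these steps. For this step the sum did not come within the allowance: 11.7 kcal/mol, 0.6 kcal/mol from its barrier at ωB97M-V/def2-TZVP.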